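Let us start with what the forecaster has on the board and what it lacks. It has the two drawn molecules, the list of bonds that change, and the method to be used. It has no energy, no distance and no bond order from any calculation. To fix names, partner A is `CC(=O)[C:4]#[N+:8][O-:2]`, which bears O2, C4 and N8, and partner B is `C[C:6]1=[CH:1]C1`, which bears C1 and C6. In partner A an acetyl group sits on C4, and C4, N8 and O2 stand in a row. In partner B a ring of three carbons holds the double bond C1-C6, with a methyl group on C6 and a hydrogen on C1. The product is `CC(=O)[C:4]1=[N:8][O:2][C@:6]2(C)C[C@H:1]12`. We read off the drawing that C4-C1 forms and O2-C6 forms, so a new ring is fused onto the small one.

Now the reasoning from the structures alone. The forecaster reasoned that the acetyl group would make C4 a good acceptor toward the double bond of the small ring. It thought that the methyl group on C6 would push electron density toward C1. From that the forecaster expected the carbon-carbon contact to be the shorter of the two at the saddle point, and it expected the carbon-oxygen contact to stay longer. The forecaster argued that opening the double bond of a three-membered ring should release a good deal of energy, and that the pi bond should lie high. It concluded that the barrier should be low and that the transition state should come early, with both new bonds still long.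

We turn to the calculation, and we begin with geometry. At the saddle point the reacting atoms form a ring of five atoms. The optimised structure has a C4-C1 distance of 2.23 Å at the transition state. On this carbon-carbon contact, the forecast of 2.15 Å for C4-C1 is 0.08 Å shorter than the calculated value and counts as a hit. Across the ring, at the oxygen end, we find an O2-C6 distance of 2.75 Å. The forecast of 2.50 Å for O2-C6 is 0.25 Å shorter than the calculated value.

How far have the two new bonds come by then? One convention before we answer: bond orders are Wiberg bond orders in the IAO basis and charges are IAO charges, at B3LYP-D3(BJ)/def2-SVP. In that measure C4-C1 has covered 21% of the way to its product bond order at the transition state, and O2-C6 has covered 12% of the way to its product bond order. We can add that on average the two forming bonds stand at 16% of their change in bond order. As for where the saddle point lies on the path, the blind forecast that the transition state would be early holds: the saddle point is early.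

What remains is the height of the climb. For the energies, the level is ωB97M-V/def2-TZVP//B3LYP-D3(BJ)/def2-SVP in the gas phase and the energies are given in free energy (low modes after Grimme, 1 atm), unless something else is named; a barrier is counted from the complex of the two partners. The computed path leads over a 12.3 kcal/mol barrier in free energy (low modes after Grimme, 1 atm) above the complex of the two partners at ωB97M-V/def2-TZVP//B3LYP-D3(BJ)/def2-SVP in the gas phase. Set against that number, the blind forecast of 11.0 kcal/mol for the barrier in free energy (low modes after Grimme, 1 atm) above the complex of the two partners at ωB97M-V/def2-TZVP//B3LYP-D3(BJ)/def2-SVP in the gas phase lies 1.3 kcal/mol under the calculated value and counts as a hit.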